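Start with what the forecaster could see: the structures, the bonds that change, and the question of how the step runs. What it could not see was any number from the calculation. Sit in the same seat for a moment and take the reaction as drawn: `O=[C:2]1[CH:7]=[C:8](c2ccccc2)[C@@H:3]1Oc1ccccc1>>O=[C:2]=[CH:7]/[C:8](c1ccccc1)=[CH:3]\Oc1ccccc1`.

What do you find in that drawing? The reactant has a four-membered ring. Its atoms are C2, C7, C8 and C3. C2 carries the carbonyl oxygen, C8 carries a phenyl group, and C3 carries a phenoxy group. One bond breaks, C2-C3. In the same step, C2-C7 rises to a double bond, C8-C3 rises to a double bond, and C7-C8 drops to a single bond. As drawn, from left to right, this step is an electrocyclic ring opening of a cyclobutenone to a vinylketene.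

How hard should that be? The forecaster reasoned that the answer would depend mainly on which way the group on C3 rotates. It argued that a lone-pair donor like the phenoxy oxygen should rotate outward, away from the breaking bond. It inferred from the product as drawn that this group rotates inward. The forecaster judged that sense of rotation disfavored, so the barrier should stand above that of an outward opening. It expected the phenyl on C8 and the forming ketene to help a little.

And what should the transition state look like? The forecaster assumed one concerted event leading to a relatively stable ketene. It concluded that the transition state should be central. It pictured C2-C3 clearly stretched at that point, with conrotation under way and the ketene geometry still unfinished.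

Now turn to the calculation, and first to the height of the climb. Unless something else is named, an energy here is a free energy (low modes after Grimme, 1 M) at ωB97M-V/def2-TZVP on geometries from B3LYP-D3(BJ)/def2-SVP in the gas phase, and a barrier is counted from the reactant at its lowest located minimum. The climb comes out as a barrier of 33.5 kcal/mol in free energy (low modes after Grimme, 1 M) above the reactant at its lowest located minimum at ωB97M-V/def2-TZVP//B3LYP-D3(BJ)/def2-SVP in the gas phase. The blind forecast of 31.0 kcal/mol for the barrier in free energy (low modes after Grimme, 1 M) above the reactant at its lowest located minimum at ωB97M-V/def2-TZVP//B3LYP-D3(BJ)/def2-SVP in the gas phase came out 2.5 kcal/mol too low.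

What about the step as a whole? Here the calculation has a -2.2 kcal/mol reaction energy in free energy (low modes after Grimme, 1 M) between the separate, relaxed molecules of the two sides at ωB97M-V/def2-TZVP//B3LYP-D3(BJ)/def2-SVP in the gas phase. Along the way, the path has a single stage.

Next, look at the bond that breaks. The optimised structures have C2-C3 at 1.57 Å at the reactant end of the path and C2-C3 at 2.14 Å at the transition state. The forecast of 2.12 Å for C2-C3 came out 0.02 Å too short, which counts as a hit.

You need one more convention for the electrons: by bond order is meant the Wiberg bond order in the IAO basis, by charge the IAO charge, at B3LYP-D3(BJ)/def2-SVP. Take the carbonyl carbon, where the calculation sets a charge of 0.35 e on C2 at the reactant end of the path beside a charge of 0.38 e on C2 at the transition state. At the carbon bearing the phenoxy group you see a charge of 0.03 e on C3 at the reactant end of the path beside a charge of -0.04 e on C3 at the transition state.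

How far have the bonds come at the saddle point? The breaking bond shows a C2-C3 bond order of 0.39, and C2-C3 stands at 59% of its change in bond order. Around it you read a C2-C7 bond order of 1.36, a C8-C3 bond order of 1.26 and a C7-C8 bond order of 1.33. The blind forecast that the transition state would be central holds: the transition state is central.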